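`Br[c:6]1[cH:7][cH:2]o[cH:4]1.CC[C:9](C)=[S:1]`

What does putting an oxazol-2-yl group in place of the ethyl group on C9 do to this ring-forming step?

The bonds to make are C4-C9 and C2-S1, and you can find both in the drawn reaction of the ethyl member, `Br[c:6]1[cH:7][cH:2]o[cH:4]1.CC[C:9](C)=[S:1]>>CC[C@:9]1(C)[C@@H:4]2O[C@@H:2]([CH:7]=[C:6]2Br)[S:1]1`. Read across the arrow: C6-C7 rises to a double bond, while C4-C6, C7-C2 and C9-S1 each drop to a single bond. The oxazol-2-yl member is drawn as `Br[c:6]1[cH:7][cH:2]o[cH:4]1.C[C:9](c1ncco1)=[S:1]>>C[C@@:9]1(c2ncco2)[C@@H:4]2O[C@@H:2]([CH:7]=[C:6]2Br)[S:1]1`. The ring partner `Brc1ccoc1` is the same in both, and the other partner goes from `CC[C:9](C)=[S:1]` to `C[C:9](=[S:1])c1ncco1`. Mind where the change sits: on C9 itself, an atom that gains a bond, and directly next to S1, the other end of the old carbon-sulfur double bond.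

Three questions come from that. What does the swap do to the barrier? Does it touch C4-C9, the new bond at the changed carbon? And does it reach C2-S1, the new bond at the sulfur?

Take the barrier to begin with. The setting, unless another is named: electronic energy, ωB97M-V/def2-TZVP//B3LYP-D3(BJ)/def2-SVP, the gas phase, with a barrier measured from the separated molecules. The members are compared by their exo transition states, and the endo ones are left out. In the calculation, from the ethyl member to the oxazol-2-yl member the barrier in electronic energy above the separated molecules at ωB97M-V/def2-TZVP//B3LYP-D3(BJ)/def2-SVP in the gas phase goes down by 1.9 kcal/mol, from 12.2 kcal/mol to 10.3 kcal/mol.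

Now look inside each transition state, one bond at a time. A word on the yardstick: bond orders are Wiberg bond orders in the IAO basis, at B3LYP-D3(BJ)/def2-SVP. C4-C9 is the bond at the changed carbon, and it comes up for inspection now. The ethyl member has lengths of 2.08 Å for C4-C9 and 2.47 Å for C2-S1 at the transition state of the ethyl member. The oxazol-2-yl member has lengths of 2.11 Å for C4-C9 and 2.32 Å for C2-S1 at the transition state of the oxazol-2-yl member. Set side by side, the two members are about the same in the C4-C9 distance and the share of its change in bond order that C4-C9 has made, all at the transition state.

Then C2-S1: how long is it, and how far has it come? Here C2-S1 at the transition state of the ethyl member, 2.47 Å, is longer than that bond at the transition state of the oxazol-2-yl member, 2.32 Å, and the share of its change in bond order that C2-S1 has made at the transition state of the ethyl member, 39%, is smaller than that at the transition state of the oxazol-2-yl member, 50%. How do the two new bonds stand against each other inside the oxazol-2-yl member? In the optimised structure, at the transition state of the oxazol-2-yl member, C2-S1 and C4-C9 are about equally far along. Along the whole path, the transition state is central in both members.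

Where does the step end? On the product side, the reaction energy in electronic energy between the separate, relaxed molecules of the two sides at ωB97M-V/def2-TZVP//B3LYP-D3(BJ)/def2-SVP in the gas phase for the oxazol-2-yl member, -13.0 kcal/mol, is higher than that for the ethyl member, -14.3 kcal/mol. Beside these stands a second comparison of the two barriers: the barrier in electronic energy above the separated molecules at B3LYP-D3(BJ)/def2-SVP in the gas phase for the ethyl member, 7.8 kcal/mol, and that for the oxazol-2-yl member, 8.1 kcal/mol, are about the same.

Does the barrier go along with the C2-S1 distance at the transition state in this pair?

In this pair the lower barrier in electronic energy above the separated molecules at ωB97M-V/def2-TZVP//B3LYP-D3(BJ)/def2-SVP in the gas phase goes with the shorter C2-S1 distance at the transition state.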